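`[H]/[N:9]=[CH:8]/[CH:7]=[C:1]=C.N=[CH2:5]`

The bonds to be made are C1-C5 and N9-H5, the bond to be broken is C5-H5, and the reaction as drawn is `[H]/[N:9]=[CH:8]/[CH:7]=[C:1]=C.N=[CH2:5]>>[H]/N=[CH:5]/[C:1](=C)/[CH:7]=[CH:8]\[NH2:9]`. In this step, as in every member of its class, a carbon-carbon bond forms, a hydrogen-nitrogen bond forms, a carbon-hydrogen bond breaks, a carbon-carbon single bond becomes a double bond, a carbon-carbon double bond becomes a single bond and a carbon-nitrogen double bond becomes a single bond; the members are steps that start from two molecules, all from a public data set and recomputed here. Of a structure only the changing bonds, and which of them have an atom in common, decide on membership; 9 non-hydrogen atoms is the largest member's size. One reactant is an open chain of five non-hydrogen atoms: N9 carries one hydrogen and is double-bonded to C8, C8 carries one hydrogen and is single-bonded to C7, C7 carries one hydrogen and is double-bonded to C1, and C1 is the central carbon of an allene, double-bonded also to a methylene end. The other reactant is methanimine, in which C5 carries H5 and a second hydrogen and is double-bonded to a nitrogen that carries one hydrogen. C1-C5 forms between the central allene carbon and the carbon of methanimine. C5-H5 breaks, and N9-H5 forms at the nitrogen of the chain. Along the chain, N9-C8 drops to a single bond, C7-C8 rises to a double bond and C1-C7 drops to a single bond. At the saddle point the reacting atoms C1, C7, C8, N9, H5 and C5 form a ring of six atoms. New in the product are the branch at C1, which now bears C5 through a single bond, and the amino group on C8, in which N9 bears the former H5 and its original hydrogen; C5 bears one hydrogen and its double bond to nitrogen. The two barriers told here count from the separated molecules; in this class two molecules meet at the saddle point; all at B3LYP-D3(BJ)/def2-SVP, geometries and harmonic frequencies too, as ideal gases at 298.15 K and 1 atm each. From electronic to Gibbs free energy a barrier adds three changes: zero-point energy, thermal enthalpy, and entropy times minus the temperature. This step's barrier is 27.4 kcal/mol in electronic energy and 39.3 kcal/mol in free energy: a correction of +11.9 kcal/mol. The entropy term alone comes to +13.7 kcal/mol: at the saddle point two molecules move as one unit, and free motion has turned into vibration. The class is counted over 48 steps: their median correction is +10.1 kcal/mol, and four in five of them fall between +8.0 kcal/mol and +11.2 kcal/mol; the step told here lies over that range. An estimate for a further step of the class: its electronic barrier and 10.1 kcal/mol on top, give or take 2.1 kcal/mol; at least four counted steps in five bear that out. Applied here the rule yields 37.5 kcal/mol, the calculation 39.3 kcal/mol; that leaves 1.8 kcal/mol, which is inside the margin; the margin is the greater distance from the median to an end of the range, so a step past the end nearer the median may still fall inside it. With the geometries unchanged, a better level, ωB97M-V/def2-TZVP, gives this step an electronic barrier of 36.1 kcal/mol.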